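Question: for the cycloaddition `F[C:6]([CH:1]=[CH2:3])=[CH2:9].CO/[CH:5]=[CH:8]/C=O>>CO[C@@H:5]1[CH2:3][CH:1]=[C:6](F)[CH2:9][C@H:8]1C=O`, how high is the barrier at each level of theory applied to it, and how does each other level differ from the level of the geometry?

The bonds change within a ring of six reacting atoms at the saddle point: C3, C1, C6 and C9 from the fluorinated partner `F[C:6]([CH:1]=[CH2:3])=[CH2:9]`, C5 and C8 from `CO/[CH:5]=[CH:8]/C=O`. The shape of this saddle point is exo, with the aldehyde carbonyl group s-cis to the C5-C8 double bond. Reading the drawn structures, two bonds form, C3-C5 and C9-C8. Within the four-carbon unit, C3-C1 drops to a single bond, C6-C9 drops to a single bond, and C1-C6 rises to a double bond. In the other partner, C5-C8 drops to a single bond. The fluorine stays on C6, the methoxy group on C5 and the aldehyde group on C8. The product `CO[C@@H]1CC=C(F)C[C@H]1C=O` is a cyclohexene that carries all three groups.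

The saddle point and the minima on both sides were optimised at B3LYP-D3(BJ)/def2-SVP in the gas phase. Every other level is a single point on those geometries. Two things are open. What barrier does each level assign to this saddle point? By how much does each other level differ from the level of the geometry?

A convention comes before any energy: energies are given in electronic energy at B3LYP-D3(BJ)/def2-SVP in the gas phase, unless something else is named, and a barrier is counted from the separated molecules.

Now the barriers, taking the second basis set and then the second functional. As the calculation finds, on the geometries optimised at B3LYP-D3(BJ)/def2-SVP, the saddle point's and those of the minima on both sides, the barrier in electronic energy above the separated molecules in the gas phase comes to 19.0 kcal/mol at B3LYP-D3(BJ)/def2-SVP, 24.0 kcal/mol at B3LYP-D3(BJ)/def2-TZVP and 16.6 kcal/mol at PBE0-D3(BJ)/def2-SVP.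

The reaction energies form a set of their own. At the level of the geometry, the cycloaddition has a reaction energy in electronic energy between the separate, relaxed molecules of the two sides at B3LYP-D3(BJ)/def2-SVP in the gas phase that comes to -35.8 kcal/mol. With the second basis set the result is a reaction energy in electronic energy between the separate, relaxed molecules of the two sides at B3LYP-D3(BJ)/def2-TZVP//B3LYP-D3(BJ)/def2-SVP in the gas phase that comes to -27.8 kcal/mol. With the second functional the result is a reaction energy in electronic energy between the separate, relaxed molecules of the two sides at PBE0-D3(BJ)/def2-SVP//B3LYP-D3(BJ)/def2-SVP in the gas phase that comes to -45.7 kcal/mol.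

Then the shifts of the barrier against the level of the geometry, in the same order of levels. For the second basis set, in electronic energy in the gas phase, the change from B3LYP-D3(BJ)/def2-SVP to B3LYP-D3(BJ)/def2-TZVP//B3LYP-D3(BJ)/def2-SVP raises the barrier, counted from the separated molecules, by 5.0 kcal/mol. For the second functional, in electronic energy in the gas phase, the change from B3LYP-D3(BJ)/def2-SVP to PBE0-D3(BJ)/def2-SVP//B3LYP-D3(BJ)/def2-SVP lowers the barrier, counted from the separated molecules, by 2.4 kcal/mol. Outside that comparison, ωB97M-V/def2-TZVP, which benchmarks usually find more accurate, gives this step a barrier of 26.0 kcal/mol and a reaction energy of -38.0 kcal/mol on the same geometries.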